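`C=C/[CH:5]=[N+:7](/C)[O-:9].C1COC([C:1]#[CH:4])O1`

The bonds change in a ring of five atoms: C5, N7, O9, C4 and C1. We write the step on the board as drawn: `C=C/[CH:5]=[N+:7](/C)[O-:9].C1COC([C:1]#[CH:4])O1>>C=C[C@H:5]1[N:7](C)[O:9][CH:4]=[C:1]1C1OCCO1`.

As drawn, from left to right, this step is a 1,3-dipolar cycloaddition of a nitrone to an alkyne.

Let us read the left side of the board. C5 is doubly bonded to N7 and carries a vinyl group. N7 carries a methyl group and O9, with a formal positive charge on N7 and a formal negative charge on O9. In the partner, C1 and C4 share a triple bond. C4 carries a hydrogen, and C1 carries a ring of five atoms with two oxygens in it.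

Now the right side. Two bonds form, C5-C1 and O9-C4, and they close the new ring. C5-N7 drops to a single bond, and C1-C4, triple on the left, is drawn double on the right.

So we have two questions on the board. How high does the saddle point stand above the complex, and how far does that number move as we go from one kind of energy to the next?

We need a convention for the whole discussion: energies are given in electronic energy at ωB97M-V/def2-TZVP//B3LYP-D3(BJ)/def2-SVP in the gas phase and a barrier is counted from the complex of the two partners, unless something else is named.

We start from the bare electronic energy, where the step has a barrier of 18.4 kcal/mol in electronic energy above the complex of the two partners at ωB97M-V/def2-TZVP//B3LYP-D3(BJ)/def2-SVP in the gas phase.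

Next on our ladder comes a barrier of 18.6 kcal/mol in electronic energy with zero-point energy above the complex of the two partners at ωB97M-V/def2-TZVP//B3LYP-D3(BJ)/def2-SVP in the gas phase.

The rung above it holds a barrier of 17.5 kcal/mol in enthalpy above the complex of the two partners at ωB97M-V/def2-TZVP//B3LYP-D3(BJ)/def2-SVP in the gas phase.

Then we reach a barrier of 20.4 kcal/mol in free energy (harmonic, 1 atm) above the complex of the two partners at ωB97M-V/def2-TZVP//B3LYP-D3(BJ)/def2-SVP in the gas phase.

The treatment of low modes after Grimme gives each vibration an entropy between that of a harmonic oscillator and that of a free rotor, nearer the rotor the softer the vibration, while zero-point energy and enthalpy stay harmonic.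

With that treatment, the step has a barrier of 19.8 kcal/mol in free energy (low modes after Grimme, 1 atm) above the complex of the two partners at ωB97M-V/def2-TZVP//B3LYP-D3(BJ)/def2-SVP in the gas phase.

The standard state is the last item on our list. The harmonic treatment now gives a barrier of 20.4 kcal/mol in free energy (harmonic, 1 M) above the complex of the two partners at ωB97M-V/def2-TZVP//B3LYP-D3(BJ)/def2-SVP in the gas phase.

Grimme's treatment gives a barrier of 19.8 kcal/mol in free energy (low modes after Grimme, 1 M) above the complex of the two partners at ωB97M-V/def2-TZVP//B3LYP-D3(BJ)/def2-SVP in the gas phase.

We can walk part of the ladder once more. The barrier, counted from the complex of the two partners, rises by 2.0 kcal/mol when free energy (harmonic, 1 atm) takes the place of electronic energy at B3LYP-D3(BJ)/def2-SVP in the gas phase.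

The barrier, counted from the complex of the two partners, rises by 1.4 kcal/mol when free energy (low modes after Grimme, 1 atm) takes the place of electronic energy at B3LYP-D3(BJ)/def2-SVP in the gas phase.

Where does the step lead, once the ring is closed in `C=C[C@@H]1C(C2OCCO2)=CON1C`?

The path ends with a -36.9 kcal/mol reaction energy in electronic energy between the minima at the two ends of the path at B3LYP-D3(BJ)/def2-SVP in the gas phase.

The calculation also gives a -41.6 kcal/mol reaction energy in electronic energy between the minima at the two ends of the path at ωB97M-V/def2-TZVP//B3LYP-D3(BJ)/def2-SVP in the gas phase.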